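`C[C:1](C)([C:7]#N)/[CH:9]=[N:4]/O`

How high is the barrier of this step, and how far does the number differ from one level of theory to another?

Begin with the ring of four atoms at the saddle point, C1, C9, N4 and C7, where the bonds change. As drawn, the step is `C[C:1](C)([C:7]#N)/[CH:9]=[N:4]/O>>C[C:1](C)=[CH:9][N:4](O)[C:7]#N`. On the left, C1 carries two methyl groups, the cyano group through C7, and C9. C9 is doubly bonded to N4, and N4 bears the hydroxyl group. On the right, the cyano group stands on N4, which keeps its hydroxyl group, and C1 is joined to C9 by a double bond. Four bonds are involved. N4-C7 forms and C1-C7 breaks. C1-C9 rises to a double bond, and C9-N4 drops to a single bond.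

The saddle point and the minima on both sides were optimised at B3LYP-D3(BJ)/def2-SVP, and every other level here is a single point on those geometries. How high is the saddle point? What separates the two ends of the path? And how far do those numbers differ when the structures are kept and the level is exchanged?

Energies are given in electronic energy at B3LYP-D3(BJ)/def2-SVP in the gas phase, unless something else is named, and a barrier is counted from the minimum at the reactant end of the path. The step faces a barrier of 71.0 kcal/mol in electronic energy above the minimum at the reactant end of the path at B3LYP-D3(BJ)/def2-SVP in the gas phase. Between its two ends stands a reaction energy in electronic energy between the minima at the two ends of the path at B3LYP-D3(BJ)/def2-SVP in the gas phase that comes to 17.6 kcal/mol.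

Now the other levels, one at a time. The next one keeps the functional and the basis set and leaves out the dispersion term. What does B3LYP/def2-SVP give? The step there has a barrier of 71.0 kcal/mol in electronic energy above the minimum at the reactant end of the path at B3LYP/def2-SVP//B3LYP-D3(BJ)/def2-SVP in the gas phase. Its two ends are separated by a reaction energy in electronic energy between the minima at the two ends of the path at B3LYP/def2-SVP//B3LYP-D3(BJ)/def2-SVP in the gas phase that comes to 17.2 kcal/mol. At B3LYP-D3(BJ)/def2-SVP, in electronic energy, the D3(BJ) dispersion term moves the barrier, counted from the minimum at the reactant end of the path, by 0.0 kcal/mol, which counts as about the same.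

Two levels remain, and they share a basis set of their own. What does M06-2X/def2-TZVP give? On those geometries the calculation returns a barrier of 76.8 kcal/mol in electronic energy above the minimum at the reactant end of the path at M06-2X/def2-TZVP//B3LYP-D3(BJ)/def2-SVP in the gas phase. For the two ends it returns a reaction energy in electronic energy between the minima at the two ends of the path at M06-2X/def2-TZVP//B3LYP-D3(BJ)/def2-SVP in the gas phase that comes to 20.4 kcal/mol. Set against B3LYP-D3(BJ)/def2-SVP, M06-2X/def2-TZVP//B3LYP-D3(BJ)/def2-SVP raises the barrier, counted from the minimum at the reactant end of the path, by 5.8 kcal/mol, both in electronic energy in the gas phase.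

And what does ωB97M-V/def2-TZVP give? On the same geometries the step has a barrier of 77.1 kcal/mol in electronic energy above the minimum at the reactant end of the path at ωB97M-V/def2-TZVP//B3LYP-D3(BJ)/def2-SVP in the gas phase. The two ends stand apart by a reaction energy in electronic energy between the minima at the two ends of the path at ωB97M-V/def2-TZVP//B3LYP-D3(BJ)/def2-SVP in the gas phase that comes to 22.3 kcal/mol. Set against B3LYP-D3(BJ)/def2-SVP, ωB97M-V/def2-TZVP//B3LYP-D3(BJ)/def2-SVP raises the barrier, counted from the minimum at the reactant end of the path, by 6.2 kcal/mol, both in electronic energy in the gas phase.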